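The groups on and next to the reacting atoms can be read from the reaction as drawn: `CCC(=O)C[CH2:5][C:6](C)(C)[Se@@:8](C)=[O:7]>>CCC(=O)C[CH:5]=[C:6](C)C.C[Se:8][OH:7]`.

The step drawn here, read from left to right, is a selenoxide syn elimination.

The starting molecule `CCC(=O)C[CH2:5][C:6](C)(C)[Se@@:8](C)=[O:7]` is an open-chain ketone with an ethyl group on one side of its carbonyl. On the other side, one methylene carbon separates the carbonyl carbon from C5. C5 carries H5 and one further hydrogen, and it is bonded to C6. C6 carries two methyl groups and Se8, and it has no hydrogen. Se8 bears a methyl group and a doubly bonded O7, and it is drawn as a stereocentre. H5 passes from C5 to O7: H5-C5 breaks and H5-O7 forms. C6-Se8 breaks as well, C5-C6 rises to a double bond, and Se8-O7 drops to a single bond. One product is the unsaturated ketone `CCC(=O)C[CH:5]=[C:6](C)C`. The other is the small selenium molecule `C[Se:8][OH:7]`, in which Se8 bears a methyl group and O7, and O7 bears the former H5.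

Every structure stays as optimised in the gas phase; a solvent model changes the energy alone; barriers are told in electronic energy, at B3LYP-D3(BJ)/def2-SVP; a barrier is counted from the reactant at its lowest located minimum. This step's barrier is 18.6 kcal/mol in the gas phase and 18.7 kcal/mol in a conductor-like polarizable continuum model of toluene; that makes a shift of +0.1 kcal/mol. With 134 steps of this class counted, the median of the shifts is +1.1 kcal/mol, and +0.4 kcal/mol to +1.5 kcal/mol is the span of eight in ten; this step is one of the counted; it lies below that span. If a further step of this class is in question, the barrier in the gas phase plus 1.1 kcal/mol serves as the estimate of the one in the conductor-like model of toluene, plus or minus 0.7 kcal/mol, the farthest that the span runs from its median; what the margin covers is the shift's spread among the counted steps, not a model's error; the margin of this class is larger than half of its median shift (0.7 kcal/mol against 1.1 kcal/mol): in eight of ten counted steps the barrier shifts the same way, by +0.4 kcal/mol at one end and +1.5 kcal/mol at the other. For the step at hand, 18.6 kcal/mol plus 1.1 kcal/mol gives 19.7 kcal/mol, beside 18.7 kcal/mol computed in the conductor-like model of toluene; the gap, 1.0 kcal/mol, lies outside the margin; had nothing been added, only 0.1 kcal/mol would lie between the two: this step is served better without the rule.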